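Which bonds are made and broken in `CC(=O)Oc1ccc[n:2][c:1]1[N:7]=[N+:6]=[N-:4]>>CC(=O)Oc1ccc[n:2]2[c:1]1[n:7][n:6][n:4]2`, and what stands at the reacting atoms? The step drawn here, read from left to right, is an azide-tetrazole ring closure. One bond has to be made, N2-N4, and none has to be broken. The reactant is a pyridine ring with two neighbouring substituents: an azide group on C1, and an acetate ester, bound through its single-bonded oxygen, on the ring carbon beside C1. The atoms of the azide chain are N7, bonded to C1, then N6, then N4. N6 carries a formal positive charge, and N4, the free end of the chain, a formal negative charge. N2 is the ring nitrogen beside C1, and its other ring neighbour is a carbon bearing hydrogen. The new bond joins N2 to N4 and closes a five-membered ring of C1, N7, N6, N4 and N2. The product is this tetrazole ring fused to the pyridine ring, with C1 and N2 as the shared atoms and no formal charge drawn. N4 now has two neighbours, N6 and N2. C1-N7, a link from ring to substituent in the reactant, is a bond of the new ring in the product, and N6-N4, part of the open chain in the reactant, is another.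

All energies are electronic energies in the gas phase; the geometries come from B3LYP-D3(BJ)/def2-SVP and stay the same at both levels; a reaction energy is the difference between the reactant and the product, each at its lowest located minimum. From B3LYP/def2-SVP to B3LYP-D3(BJ)/def2-SVP this step's reaction energy goes from 2.4 kcal/mol to 2.0 kcal/mol; that is a shift of -0.4 kcal/mol. For this class (401 counted steps), the same change of level shifts the reaction energy by -0.8 kcal/mol in the median, by -1.2 kcal/mol to -0.3 kcal/mol in eight of ten; among those counted, this step lies inside that span. With a further step of this class in hand, the estimate of the reaction energy at B3LYP-D3(BJ)/def2-SVP is the value at B3LYP/def2-SVP less 0.8 kcal/mol, usually to within 0.5 kcal/mol (how far that span reaches from its median); it is the shift's spread that the margin measures: how near either level comes to the true value is another matter. Worked on this step, 2.4 kcal/mol less 0.8 kcal/mol makes 1.6 kcal/mol, where B3LYP-D3(BJ)/def2-SVP gives 2.0 kcal/mol, 0.4 kcal/mol away, inside the margin.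

How often such an estimate holds was counted on some computed cases of the class; for further cases it may hold less often.

With the geometries unchanged, a better level, ωB97M-V/def2-TZVP, gives this step a reaction energy of -3.8 kcal/mol. In electronic energy the step is therefore downhill, not uphill.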